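`[H]/N=[C:2](/OCC)[C:5]#[N:1]`

What does exchanging the oxygen on C2 for a nitrogen do to the barrier of a cyano-to-isocyano shift, and to the geometry through which the shift passes? The case rests on two reactions. In the ethoxy member, `[H]/N=[C:2](/OCC)[C:5]#[N:1]>>CCO[C:2](=N)[N+:1]#[C-:5]`, the cyano group is attached to C2 through C5; in the product it is attached through N1. The drawn structures fix the bookkeeping: C2-N1 forms, C2-C5 breaks, and at the saddle point the three reacting atoms make up a ring of three atoms. The ethylamino member, `[H]/N=[C:2](/NCC)[C:5]#[N:1]>>CCN[C:2](=N)[N+:1]#[C-:5]`, undergoes the same two bond changes. The only difference is the group on C2, an ethoxy group in one reactant, `[H]/N=C(\C#N)OCC`, and an ethylamino group in the other, `[H]/N=C(\C#N)NCC`. The varied group therefore sits directly on the atom that takes part in both bond changes, and the imine nitrogen beside it is untouched.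

Three questions are open. How high is each barrier? How long are the two partial bonds to C2 in each transition state? Where does each step end?

On conventions, energies are given in electronic energy at ωB97M-V/def2-TZVP//B3LYP-D3(BJ)/def2-SVP in the gas phase, unless something else is named, and a barrier is counted from the minimum at the reactant end of the path. At this level of theory, going from the ethoxy member to the ethylamino member lowers the barrier by 1.6 kcal/mol, from 49.0 kcal/mol to 47.4 kcal/mol.

The transition states come next, and C2 is the place to look. For the bond being made, the calculation gives that C2-N1 at the transition state of the ethylamino member, 1.86 Å, is longer than that bond at the transition state of the ethoxy member, 1.80 Å. For the bond being given up, it gives that C2-C5 at the transition state of the ethylamino member, 1.80 Å, is longer than that bond at the transition state of the ethoxy member, 1.74 Å. Distances are one description and bond orders another; by bond order is meant the Wiberg bond order in the IAO basis, at B3LYP-D3(BJ)/def2-SVP. On that scale, the two members are about the same in the share of its change in bond order that C2-N1 has made and the share of its change in bond order that C2-C5 has made, all at the transition state. As to position along the path, the transition state is central in both members. For the end points of the step, the calculation gives that the reaction energy in electronic energy between the minima at the two ends of the path at ωB97M-V/def2-TZVP//B3LYP-D3(BJ)/def2-SVP in the gas phase for the ethoxy member, 15.0 kcal/mol, and that for the ethylamino member, 15.1 kcal/mol, are about the same.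

What comes with the lower barrier in this pair? In this pair the lower barrier at ωB97M-V/def2-TZVP goes with the longer C2-N1 distance at the transition state. In this pair the lower barrier goes with the longer C2-C5 distance at the transition state.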